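Two molecules stand at the start of both paths, the diazo amide `CN(C)C(=O)[CH:8]=[N+:1]=[N-:2]` and the alkyne `FC(F)(F)OC[C:5]#[CH:3]`. The diazo amide offers two ends, C8 and N2, with N1 between them. C8 carries one hydrogen and the dimethylamide carbonyl group. The alkyne offers C3, which carries a hydrogen, and C5, which carries the methylene group with its trifluoromethoxy substituent. Each end of one molecule joins an end of the other, and the product holds a ring of five atoms. The two molecules can meet in two orientations, and these make the fork.

On the substituted carbon at nitrogen path, drawn as `CN(C)C(=O)[CH:8]=[N+:1]=[N-:2].FC(F)(F)OC[C:5]#[CH:3]>>CN(C)C(=O)[C@H:8]1[N:1]=[N:2][C:5](COC(F)(F)F)=[CH:3]1`, C8-C3 and N2-C5 form. On the substituted carbon at carbon path, drawn as `CN(C)C(=O)[CH:8]=[N+:1]=[N-:2].FC(F)(F)OC[C:5]#[CH:3]>>CN(C)C(=O)[C@H:8]1[N:1]=[N:2][CH:3]=[C:5]1COC(F)(F)F`, C8-C5 and N2-C3 form. In each product C8-N1 drops to a single bond, and C3-C5 drops from a triple to a double bond. The products differ in where the substituted carbon C5 stands: bonded to N2 in one ring, bonded to C8 in the other.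

What do the two new bonds look like at each transition state? How high is each barrier? Does the calculation separate the two paths?

Take the substituted carbon at nitrogen path. At its transition state the reacting atoms form a ring of five atoms, and the carbonyl group on C8 is s-trans. The optimised structure has C8-C3 at 2.18 Å and N2-C5 at 2.38 Å at the transition state of the substituted carbon at nitrogen path. The bond orders are of Wiberg's kind, in the IAO basis, at B3LYP-D3(BJ)/def2-SVP. In those terms, the two forming bonds have made 26% of their change in bond order on average at the transition state of the substituted carbon at nitrogen path.

The substituted carbon at carbon path also has a ring of five reacting atoms at its transition state, and again the carbonyl group on C8 is s-trans. The new bonds pair other atoms here. Its saddle point shows C8-C5 at 2.29 Å and N2-C3 at 2.21 Å at the transition state of the substituted carbon at carbon path. By bond order, the two forming bonds have made 27% of their change in bond order on average. Within this structure, C8-C5 and N2-C3 are about equally far along at the transition state of the substituted carbon at carbon path.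

Now the heights of the two saddle points. Energies are given in electronic energy at ωB97M-V/def2-TZVP//B3LYP-D3(BJ)/def2-SVP in the gas phase and a barrier is counted from the separated molecules, unless something else is named. In the calculation, the barrier in electronic energy above the separated molecules at ωB97M-V/def2-TZVP//B3LYP-D3(BJ)/def2-SVP in the gas phase on the substituted carbon at nitrogen path, 17.4 kcal/mol, and that on the substituted carbon at carbon path, 18.0 kcal/mol, are about the same.

Can a verdict be given between the two paths? The barrier in electronic energy above the separated molecules at ωB97M-V/def2-TZVP//B3LYP-D3(BJ)/def2-SVP in the gas phase of the substituted carbon at carbon path and that of the substituted carbon at nitrogen path lie 0.6 kcal/mol apart, which counts as about the same. The substituted carbon at nitrogen path and the substituted carbon at carbon path lie too close to name a winner.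

What sets the two transition states apart? One question is where they stand along the path, and the transition state is early in both paths. A second is the balance between the two new bonds within each structure, and here the synchronicity at the transition state of the substituted carbon at nitrogen path, 0.79, is smaller than that at the transition state of the substituted carbon at carbon path, 0.96.

At the other end of each path stand the two ring products, and the reaction energy in electronic energy between the separate, relaxed molecules of the two sides at ωB97M-V/def2-TZVP//B3LYP-D3(BJ)/def2-SVP in the gas phase on the substituted carbon at nitrogen path, -52.7 kcal/mol, is higher than that on the substituted carbon at carbon path, -54.5 kcal/mol.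

Lastly, the barrier in electronic energy above the separated molecules at B3LYP-D3(BJ)/def2-SVP in the gas phase on the substituted carbon at carbon path, 11.1 kcal/mol, is lower than that on the substituted carbon at nitrogen path, 12.6 kcal/mol.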